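In `CC(=O)C1=CC(=O)[CH:4]=[CH:8]C1=O.FC(F)(F)[C:3](=[O:6])[O:1][OH:10]>>CC(=O)C1=CC(=O)[C@@H:4]2[C@H:8](C1=O)[O:10]2.FC(F)(F)[C:3]([OH:6])=[O:1]`, C4 and C8 are the two carbons of a ring double bond, each carrying one hydrogen and each bonded to a ring carbonyl carbon. The ring has six members and two carbonyl groups. An acetyl group stands on the ring's other double bond, on the carbon bonded to the carbonyl next to C8. In the second molecule, O10 carries H10 and is bonded to O1. O1 is bonded to C3, and C3 bears O6 as its carbonyl oxygen and a trifluoromethyl group.

Reading the two sides against each other gives the bonds that change. C4-O10 and C8-O10 form, and a three-membered ring of C4, C8 and O10 closes on the six-membered ring. O10-O1 breaks, O10-H10 breaks, and H10-O6 forms. C4-C8 drops to a single bond, O1-C3 rises to a double bond, and C3-O6 drops to a single bond. The step drawn here, read from left to right, is an epoxidation of an alkene by a peracid (the Prilezhaev reaction).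

The saddle point of this step and the minima on both sides were optimised at B3LYP-D3(BJ)/def2-SVP. How high is the barrier, what is the reaction energy, and how far does each number differ from level to level? Here the level is B3LYP-D3(BJ)/def2-SVP in the gas phase, energies are told in electronic energy and a barrier is measured from the separated molecules, save where something else is named. For the climb to the saddle point, the calculation finds a 13.6 kcal/mol barrier at B3LYP-D3(BJ)/def2-SVP in the gas phase, in electronic energy, above the separated molecules. The step as a whole comes with a -44.4 kcal/mol reaction energy at B3LYP-D3(BJ)/def2-SVP in the gas phase, in electronic energy, between the separate, relaxed molecules of the two sides.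

Every other level below is a single point on those geometries. What does B3LYP/def2-SVP give, with the basis set of the geometry's own level kept? The climb comes out as a 17.9 kcal/mol barrier at B3LYP/def2-SVP//B3LYP-D3(BJ)/def2-SVP in the gas phase, in electronic energy, above the separated molecules. For the whole step there is a -44.2 kcal/mol reaction energy at B3LYP/def2-SVP//B3LYP-D3(BJ)/def2-SVP in the gas phase, in electronic energy, between the separate, relaxed molecules of the two sides. Set against B3LYP-D3(BJ)/def2-SVP, B3LYP/def2-SVP//B3LYP-D3(BJ)/def2-SVP raises the barrier, counted from the separated molecules, by 4.3 kcal/mol; both barriers are in electronic energy in the gas phase.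

Now the basis set changes. What stands at B3LYP-D3(BJ)/6-31G(d)? The computed climb is a 12.7 kcal/mol barrier at B3LYP-D3(BJ)/6-31G(d)//B3LYP-D3(BJ)/def2-SVP in the gas phase, in electronic energy, above the separated molecules. The two sides of the step are separated by a -42.3 kcal/mol reaction energy at B3LYP-D3(BJ)/6-31G(d)//B3LYP-D3(BJ)/def2-SVP in the gas phase, in electronic energy, between the separate, relaxed molecules of the two sides. Set against B3LYP-D3(BJ)/def2-SVP, B3LYP-D3(BJ)/6-31G(d)//B3LYP-D3(BJ)/def2-SVP moves the barrier, counted from the separated molecules, by 0.9 kcal/mol: the two values count as about the same; both barriers are in electronic energy in the gas phase.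

And with B3LYP-D3(BJ)/def2-TZVP, the remaining basis set under this name? Here the climb comes to a 15.5 kcal/mol barrier at B3LYP-D3(BJ)/def2-TZVP//B3LYP-D3(BJ)/def2-SVP in the gas phase, in electronic energy, above the separated molecules. The whole step comes to a -42.2 kcal/mol reaction energy at B3LYP-D3(BJ)/def2-TZVP//B3LYP-D3(BJ)/def2-SVP in the gas phase, in electronic energy, between the separate, relaxed molecules of the two sides. Set against B3LYP-D3(BJ)/def2-SVP, B3LYP-D3(BJ)/def2-TZVP//B3LYP-D3(BJ)/def2-SVP raises the barrier, counted from the separated molecules, by 1.9 kcal/mol; both barriers are in electronic energy in the gas phase.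

Two levels remain, each with a name of its own and a basis set of its own. What does M06-2X/6-311+G(d,p) give on those geometries? The calculation arrives at a 26.8 kcal/mol barrier at M06-2X/6-311+G(d,p)//B3LYP-D3(BJ)/def2-SVP in the gas phase, in electronic energy, above the separated molecules. For the step as a whole it arrives at a -53.5 kcal/mol reaction energy at M06-2X/6-311+G(d,p)//B3LYP-D3(BJ)/def2-SVP in the gas phase, in electronic energy, between the separate, relaxed molecules of the two sides. Set against B3LYP-D3(BJ)/def2-SVP, M06-2X/6-311+G(d,p)//B3LYP-D3(BJ)/def2-SVP raises the barrier, counted from the separated molecules, by 13.2 kcal/mol; both barriers are in electronic energy in the gas phase.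

What, finally, stands at ωB97M-V/def2-TZVP? Here the computed climb is a 25.0 kcal/mol barrier at ωB97M-V/def2-TZVP//B3LYP-D3(BJ)/def2-SVP in the gas phase, in electronic energy, above the separated molecules. The step as a whole carries a -48.0 kcal/mol reaction energy at ωB97M-V/def2-TZVP//B3LYP-D3(BJ)/def2-SVP in the gas phase, in electronic energy, between the separate, relaxed molecules of the two sides. Set against B3LYP-D3(BJ)/def2-SVP, ωB97M-V/def2-TZVP//B3LYP-D3(BJ)/def2-SVP raises the barrier, counted from the separated molecules, by 11.4 kcal/mol; both barriers are in electronic energy in the gas phase.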